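`C[C:2]1=[C:6](OC(F)(F)F)[CH2:1][O:8][S@:7](=O)[CH2:5]1>>C[C:2]([C:6](OC(F)(F)F)=[CH2:1])=[CH2:5].O=[S:7]=[O:8]`

`COC(=O)[C:6]1=[C:2](C)[CH2:5][S@:7](=O)[O:8][CH2:1]1>>COC(=O)[C:6]([C:2](C)=[CH2:5])=[CH2:1].O=[S:7]=[O:8]`

The pair shown is made of two reactions of a single class: each time, from left to right as drawn, a retro-hetero-Diels-Alder loss of sulfur dioxide from a sultine to a diene.

One group changes from one drawing to the other: C6 carries a trifluoromethoxy group in the trifluoromethoxy member and a methoxycarbonyl group in the methoxycarbonyl member. Oxygen is the atom bonded to C6 in the trifluoromethoxy member; the carbonyl carbon is that atom in the methoxycarbonyl member. Each left-hand side is one molecule, a six-membered ring running C1, O8, S7, C5, C2, C6 and back to C1. A methyl group sits on C2, and S7 also carries an oxygen outside the ring. Each right-hand side is two molecules: sulfur dioxide, which holds S7 and O8, and an open-chain diene with the carbon chain C1, C6, C2, C5.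

Two ring bonds break in both members, C5-S7 and C1-O8. C5-C2 rises to a double bond, C6-C1 rises to a double bond, and O8-S7 rises to a double bond. C2-C6 drops to a single bond. The changed group therefore stands directly on an atom whose bonds change, on both sides of the arrow. On the left, C6 is double-bonded to C2 and is next to C1, the carbon that holds O8. On the right, C6 is an inner carbon of the diene, double-bonded to C1.

For both members the reaction energy is taken between the separate, relaxed molecules of the two sides, right-hand side less left-hand side; the reaction energies compared are electronic ones, from the single level B3LYP-D3(BJ)/def2-SVP; which member has the lower, that is the more negative, reaction energy is said only for differences above 1.0 kcal/mol; the same structures, those optimised in the gas phase, are used in both media.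

For the reaction energy in the gas phase the calculation returns 15.1 kcal/mol for the trifluoromethoxy member and 16.9 kcal/mol for the methoxycarbonyl member; the difference comes to 1.8 kcal/mol, and the lower value belongs to the trifluoromethoxy member.

In a conductor-like polarizable continuum model of acetonitrile the reaction energy of the trifluoromethoxy member is 15.7 kcal/mol and that of the methoxycarbonyl member 17.7 kcal/mol; the two differ by 2.0 kcal/mol, with the trifluoromethoxy member the lower.

The difference, the methoxycarbonyl member's reaction energy less the trifluoromethoxy member's, is itself a reaction energy: that of a formal exchange, the methoxycarbonyl member's reaction run forwards and the trifluoromethoxy member's run backwards.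

The step from the gas phase to the conductor-like model of acetonitrile changes the reaction energy of the trifluoromethoxy member by +0.6 kcal/mol and that of the methoxycarbonyl member by +0.8 kcal/mol: the difference goes from +1.8 kcal/mol to +2.0 kcal/mol, a change of 0.2 kcal/mol.

For this class the count runs over 306 pairs, which draw on 266 reactions: 0.3 kcal/mol is the median size of a difference's change, 0.6 kcal/mol that of a reaction energy's shift; in eight pairs out of ten the change is 0.7 kcal/mol or less; 159 pairs can be ranked in the gas phase, and in the conductor-like model of acetonitrile the ranking is unchanged in 140, reversed in none and lost, as too close, in 19; the pairs counted for the class include this pair.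

If a pair is a new one of this class, take the difference as it stands in the gas phase and use that value in the conductor-like model of acetonitrile: eight pairs out of ten stay within 0.7 kcal/mol; in 140 of the 159 ranked pairs the lower member stays the same; one reaction energy alone shifts by 0.6 kcal/mol in the median, at least double the 0.3 kcal/mol of a difference; agreement between the two settings is counted; the accuracy of the continuum model is a separate matter.

In this pair the difference changes by 0.2 kcal/mol, within the rule's 0.7 kcal/mol; the ranking is the same both times: the trifluoromethoxy member lies lower in the gas phase and in the conductor-like model of acetonitrile.

How often such an estimate holds was counted on some computed cases of the class; for further cases it may hold less often.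

A basis as small as def2-SVP describes oxidised sulfur poorly. With the geometries unchanged, a better level, ωB97M-V/def2-TZVP, gives gas-phase reaction energies of +8.7 kcal/mol for the trifluoromethoxy member and +10.6 kcal/mol for the methoxycarbonyl member.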